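`O=[C:3]1[CH:1]=[CH:7][C@@:4]1(F)c1ccoc1`

Start with what hangs on the ring. The reactant is a cyclobutenone, a ring of four carbons with a ketone in it, and every ring atom carries a label, so the whole ring takes part. C4 has no hydrogen: it bears a fluorine and a furan ring, the furan joined through a ring carbon that has no bond to the furan oxygen. With C3 and C7 as its other two neighbours, C4 is a stereocentre. C3 next to it is the ketone carbon. C1 and C7 each bear one hydrogen and share the double bond of the ring, with C1 on C3 and C7 on C4.

The reaction as drawn is `O=[C:3]1[CH:1]=[CH:7][C@@:4]1(F)c1ccoc1>>O=[C:3]=[CH:1]/[CH:7]=[C:4](/F)c1ccoc1`.

Reactant and product hold the same atoms, so this is an isomerisation of one molecule: nothing comes in and nothing leaves. On the product side the furan is the only ring. C3-C4 breaks. That bond joins the ketone carbon to the carbon with the fluorine and the furan, so the ketone oxygen sits on one end of it and both groups of C4 sit on the other. The ring double bond, C1-C7, shares no atom with it. C3-C1 rises to a double bond, C7-C4 rises to a double bond, and C1-C7 drops to a single bond. The product is an open chain running from C3 through C1 and C7 to C4, with C3 doubly bonded both to its oxygen and to C1: a ketene. The fluorine, the furan and the two hydrogens stay on the carbons that held them. C4 is a stereocentre no longer, and the drawing gives the new double bond one defined geometry.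

How high is the barrier to this ring opening?

No structure was relaxed in a solvent: each number there rests on single points at the gas-phase geometries and is set against the gas phase; energies are electronic, at B3LYP-D3(BJ)/def2-SVP, the barrier counted from the minimum at the reactant end of the path; 0.5 kcal/mol or less counts as about the same.

For this ring opening the calculation finds a barrier of 22.0 kcal/mol in the gas phase.

In the conductor-like model acetonitrile raises the barrier by 1.3 kcal/mol and toluene raises it by 0.8 kcal/mol.

In SMD acetonitrile raises the barrier by 1.7 kcal/mol and toluene raises it by 1.2 kcal/mol.

For each solvent the two continuum models, the conductor-like one and SMD, give barriers within 0.5 kcal/mol of each other.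

By charge is meant the IAO charge.

The labelled atoms are, as drawn, the ketone carbon C3, the two ring carbons C1 and C7 of the double bond, and C4 with its fluorine and furan; C3-C4 breaks, C3-C1 and C7-C4 rise to double bonds, and C1-C7 drops to a single bond.

At the transition state the labelled atoms bear about as much charge, signs aside, as at the reactant end of the path: within 0.10 e.

In every 100 of the 8,461 steps computed alike whose labelled atoms bear about as much charge, signs aside, at the transition state, within 0.10 e, acetonitrile in the conductor-like model lowers the barrier in 54, raises it in 13 and leaves it about the same in 33: this step belongs to the 13 with the higher barrier; in SMD acetonitrile raises this step's barrier.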